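`O=[C:1]([NH2:4])[CH:8]1C[CH2:7]1`

Let us draw the ring of atoms in which the bonds change, and go round it: H7, C7, C8, C1, N4, H4, and back to H7. That makes six atoms, and this ring of reacting atoms exists at the saddle point. The starting molecule is `O=[C:1]([NH2:4])[CH:8]1C[CH2:7]1`, an amide carbon C1 hanging on the cyclopropane carbon C8, with C7 as ring neighbour of C8.

Now we follow each edge of that ring. The bond C7-H7 breaks. The bond N4-H4 breaks as well. The two freed hydrogens meet, and H4-H7 forms, which gives us `[H][H]`. The bond C1-C8 breaks, so the amide carbon leaves the small ring. What remains on the carbon side is `C1[CH:7]=[CH:8]1`, where C8-C7 rises to a double bond. What remains on the nitrogen side is `O=[C:1]=[NH:4]`, where N4-C1 rises to a double bond. One molecule goes in and three come out, with three bonds breaking and one forming in the same step.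

We have one set of optimised structures, the saddle point and the minima on both sides of it, and the other levels are single points on those structures. Before we write any energy on the board we fix our convention: unless something else is named, an energy here is an electronic energy at B3LYP-D3(BJ)/def2-SVP in the gas phase, and a barrier is counted from the minimum at the reactant end of the path.

How high is the climb? For the geometry's own level the calculation gives a barrier of 113.1 kcal/mol in electronic energy above the minimum at the reactant end of the path at B3LYP-D3(BJ)/def2-SVP in the gas phase. And where do the three fragments end up? The calculation gives a reaction energy of 77.7 kcal/mol in electronic energy between the minima at the two ends of the path at B3LYP-D3(BJ)/def2-SVP in the gas phase.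

Now our real question: how much does the number move when the level changes and the structures stay as they are? We begin with the closest relative in name, the same functional and basis set with the dispersion term left off. There the calculation gives a barrier of 114.3 kcal/mol in electronic energy above the minimum at the reactant end of the path at B3LYP/def2-SVP//B3LYP-D3(BJ)/def2-SVP in the gas phase, and going from B3LYP-D3(BJ)/def2-SVP to B3LYP/def2-SVP//B3LYP-D3(BJ)/def2-SVP, in electronic energy in the gas phase, raises the barrier, counted from the minimum at the reactant end of the path, by 1.3 kcal/mol. The end of the path comes out with a reaction energy of 76.3 kcal/mol in electronic energy between the minima at the two ends of the path at B3LYP/def2-SVP//B3LYP-D3(BJ)/def2-SVP in the gas phase.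

Next we change the functional and the basis set. The calculation gives a barrier of 119.8 kcal/mol in electronic energy above the minimum at the reactant end of the path at M06-2X/def2-TZVP//B3LYP-D3(BJ)/def2-SVP in the gas phase. Against our home number, going from B3LYP-D3(BJ)/def2-SVP to M06-2X/def2-TZVP//B3LYP-D3(BJ)/def2-SVP, in electronic energy in the gas phase, raises the barrier, counted from the minimum at the reactant end of the path, by 6.8 kcal/mol. For the products it gives a reaction energy of 76.5 kcal/mol in electronic energy between the minima at the two ends of the path at M06-2X/def2-TZVP//B3LYP-D3(BJ)/def2-SVP in the gas phase.

One functional remains, in that same basis set. Here the calculation gives a barrier of 121.3 kcal/mol in electronic energy above the minimum at the reactant end of the path at ωB97M-V/def2-TZVP//B3LYP-D3(BJ)/def2-SVP in the gas phase, along with a reaction energy of 78.2 kcal/mol in electronic energy between the minima at the two ends of the path at ωB97M-V/def2-TZVP//B3LYP-D3(BJ)/def2-SVP in the gas phase. As for the distance from where we began, going from B3LYP-D3(BJ)/def2-SVP to ωB97M-V/def2-TZVP//B3LYP-D3(BJ)/def2-SVP, in electronic energy in the gas phase, raises the barrier, counted from the minimum at the reactant end of the path, by 8.3 kcal/mol.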